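The case is drawn as `Cc1cn(C/C=C(/F)C[OH:7])c(=O)[nH]c1=O.CN(C)c1cc[n+:9]([C:4](C)=O)cc1.CC(C)C(=O)[O-:2]>>Cc1cn(C/C=C(/F)C[O:7][C:4](C)=O)c(=O)[nH]c1=O.CC(C)C(=O)[OH:2].CN(C)c1cc[n:9]cc1`. In the substrate, H7 sits on O7, the oxygen of a hydroxyl group. The methylene carbon bearing O7 is bonded to an alkene carbon that carries fluorine. The other alkene carbon leads through a second methylene group to a nitrogen of a six-membered ring with two carbonyl groups. In the acetyl dimethylaminopyridinium, C4 is the carbonyl carbon of the acetyl group. It is bonded to N9, the ring nitrogen that bears the formal positive charge, and a dimethylamino group stands at the ring position para to N9. In the isobutyrate, O2 is an oxygen of the carboxylate group, which bears the formal negative charge.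

In kind, the step is an acyl transfer from an acyl pyridinium ion to an alcohol, with a carboxylate taking the proton. O7-C4 forms, C4-N9 breaks, H7-O2 forms and O7-H7 breaks. What separates C4 from O7 and from N9 at the transition state? Which oxygen is nearer to H7 there?

The optimised structure shows lengths of 2.01 Å for O7-C4 and 1.14 Å for H7-O2 and 1.51 Å for C4-N9 and 1.29 Å for O7-H7 in the transition structure. For comparison, the bonds that break show C4-N9 at 1.47 Å at the path's reactant end and O7-H7 at 1.01 Å at the path's start. The new bonds show O7-C4 measuring 1.35 Å at the path's product end and H7-O2 at 1.00 Å at the path's end.

What do these distances mean in terms of bonding? GFN2-xTB yielded the bond orders, of Wiberg's kind. Around C4, the calculation yields an O7-C4 bond order of 0.29 at the transition state and a C4-N9 bond order of 0.85. Around H7, the computed structure has an O7-H7 bond order of 0.31 and an H7-O2 bond order of 0.52.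

How high does the barrier lie, and how much energy separates the reactants from the products?

Both geometries and energies are those of OrbMol v2 (a neural network potential). The potential stands in for ωB97M-V with def2-TZVPD. A small network taught on like steps at the potential's target DFT level adjusted the electronic energies and left the geometries unchanged. Values are gas-phase electronic energy, counted from the path's first minimum; at the start of the path the molecules form a single complex. For this step the calculation arrives at a 6.2 kcal/mol barrier. The step as a whole carries an energy change of -19.5 kcal/mol from start to end of the path, the products staying together as one complex. One arrangement and conformer of the partners was followed, and a lower one may exist. Zero-point energy is not part of the electronic energies, while a hydrogen moves in this step. A hydrogen bond that is not drawn joins the former H7 to N9 at the end. The path ends with the pyridine off the carbon, and a shallow adduct in between cannot be ruled out at the reference level.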